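`CN(C)c1ccc([CH:1]2[CH:7]=[CH:6][CH:8]=[CH:9]2)cc1`

The bonds that have to change are H1-C1, which breaks, and H1-C9, which forms, in the reaction `CN(C)c1ccc([CH:1]2[CH:7]=[CH:6][CH:8]=[CH:9]2)cc1>>CN(C)c1ccc([C:1]2=[CH:7][CH:6]=[CH:8][CH2:9]2)cc1`. The five-membered carbon ring carries a benzene ring bearing a dimethylamino group, and neither that benzene ring nor its dimethylamino group changes between the two drawings. C1 begins as a saturated ring carbon that holds H1 and the benzene ring. C9 begins as a ring carbon with one hydrogen of its own, joined to C1 and doubly bonded to C8. C1 and C9 are direct neighbours, so H1 moves across a single ring bond. The ring double bonds shift with it: C1-C7 rises to a double bond, C6-C8 rises to a double bond, C7-C6 drops to a single bond and C8-C9 drops to a single bond. C9 then holds two hydrogens, and C1 keeps the benzene ring. As drawn, from left to right, this step is a [1,5]-sigmatropic hydrogen shift.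

What energy separates the reactant from the saddle point of this shift? How much does that figure depend on the level used for the same structures? And where does the step end relative to its start?

Quoting a barrier needs a convention: unless something else is named, barriers are counted from the reactant at its lowest located minimum and given in electronic energy, in the gas phase, at ωB97M-V/def2-TZVP//B3LYP-D3(BJ)/def2-SVP. The calculation gives the shift a barrier of 23.8 kcal/mol above the reactant at its lowest located minimum, in electronic energy at ωB97M-V/def2-TZVP//B3LYP-D3(BJ)/def2-SVP in the gas phase. The same saddle point can also be evaluated at other levels: keeping the structures of the saddle point and of the minima on both sides as B3LYP-D3(BJ)/def2-SVP gave them, the barrier in electronic energy above the reactant at its lowest located minimum in the gas phase is 22.8 kcal/mol at B3LYP-D3(BJ)/def2-SVP, 23.9 kcal/mol at B3LYP-D3(BJ)/def2-TZVP, 23.0 kcal/mol at M06-2X/6-311+G(d,p), 22.8 kcal/mol at ωB97X-D/def2-SVP and 23.8 kcal/mol at ωB97M-V/def2-TZVP. Each of these values can be set against the level that produced the geometries. From B3LYP-D3(BJ)/def2-SVP to B3LYP-D3(BJ)/def2-TZVP//B3LYP-D3(BJ)/def2-SVP the barrier, counted from the reactant at its lowest located minimum, rises by 1.1 kcal/mol; both barriers are in electronic energy in the gas phase. The second comparison runs along the same lines: from B3LYP-D3(BJ)/def2-SVP to M06-2X/6-311+G(d,p)//B3LYP-D3(BJ)/def2-SVP the barrier, counted from the reactant at its lowest located minimum, moves by 0.2 kcal/mol: the two values count as about the same; both barriers are in electronic energy in the gas phase. The third comparison completes the set: from B3LYP-D3(BJ)/def2-SVP to ωB97X-D/def2-SVP//B3LYP-D3(BJ)/def2-SVP the barrier, counted from the reactant at its lowest located minimum, moves by 0.0 kcal/mol: the two values count as about the same; both barriers are in electronic energy in the gas phase.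

There remains the end of the path. The step has a reaction energy that comes to -8.1 kcal/mol between the minima at the two ends of the path, in electronic energy at B3LYP-D3(BJ)/def2-SVP in the gas phase. It also has a reaction energy that comes to -5.5 kcal/mol between the minima at the two ends of the path, in electronic energy at ωB97M-V/def2-TZVP//B3LYP-D3(BJ)/def2-SVP in the gas phase.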